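`CC(C)[C:5]#[N+:8][O-:9].C[C:1](C(F)(F)F)=[O:6]`

How much does the barrier of this step change when I keep the structures and switch the level of theory?

Let us begin with the ring of atoms in which the bonds change: at the saddle point the reacting atoms C5, N8, O9, C1 and O6 form a ring of five. Drawn out with those labels, the step is `CC(C)[C:5]#[N+:8][O-:9].C[C:1](C(F)(F)F)=[O:6]>>CC(C)[C:5]1=[N:8][O:9][C@:1](C)(C(F)(F)F)[O:6]1`. As drawn, from left to right, this step is a 1,3-dipolar cycloaddition of a nitrile oxide to a carbonyl group.

Now read the two partners. On the left, C5 carries an isopropyl group and is drawn with a triple bond to N8. N8 bears a positive formal charge, and O9, bonded to N8, bears a negative one. In the other partner, C1 carries a methyl group and a trifluoromethyl group and is drawn with a double bond to O6. Two bonds form: C5-O6 and O9-C1. O6-C1 drops to a single bond, and C5-N8 is drawn as a double bond on the right-hand side.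

The saddle point and the minima on both sides were optimised at B3LYP-D3(BJ)/def2-SVP, in gas phase. The two further levels, PBE0-D3(BJ)/def2-TZVP and ωB97X-D/def2-TZVP, are single points on those geometries. Your question now splits in two. What does each of these levels do to the barrier, measured against the level of the geometry? And what height does the barrier have at each?

One convention comes ahead of the energies: energies are given in electronic energy at B3LYP-D3(BJ)/def2-SVP in the gas phase and a barrier is counted from the separated molecules, unless something else is named.

Start with PBE0-D3(BJ)/def2-TZVP. With B3LYP-D3(BJ)/def2-SVP as the reference, PBE0-D3(BJ)/def2-TZVP//B3LYP-D3(BJ)/def2-SVP gives a barrier, counted from the separated molecules, that is 3.5 kcal/mol higher, in electronic energy in the gas phase.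

Next comes ωB97X-D/def2-TZVP. With B3LYP-D3(BJ)/def2-SVP as the reference, ωB97X-D/def2-TZVP//B3LYP-D3(BJ)/def2-SVP gives a barrier, counted from the separated molecules, that is 7.0 kcal/mol higher, in electronic energy in the gas phase.

Now the heights themselves. Keeping the structures of the saddle point and of the minima on both sides as B3LYP-D3(BJ)/def2-SVP gave them, the barrier in electronic energy above the separated molecules in the gas phase is 3.5 kcal/mol at B3LYP-D3(BJ)/def2-SVP, 7.0 kcal/mol at PBE0-D3(BJ)/def2-TZVP and 10.5 kcal/mol at ωB97X-D/def2-TZVP.

There remains the energy of the whole step, from the two separated partners to the product. What does each level give for it? The geometry's own level assigns the step a -38.5 kcal/mol reaction energy at B3LYP-D3(BJ)/def2-SVP in the gas phase, in electronic energy, between the separate, relaxed molecules of the two sides. Beside that stands a -40.3 kcal/mol reaction energy at PBE0-D3(BJ)/def2-TZVP//B3LYP-D3(BJ)/def2-SVP in the gas phase, in electronic energy, between the separate, relaxed molecules of the two sides. Then comes a -38.1 kcal/mol reaction energy at ωB97X-D/def2-TZVP//B3LYP-D3(BJ)/def2-SVP in the gas phase, in electronic energy, between the separate, relaxed molecules of the two sides.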